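Both paths start from the same two molecules and end in the same kind of ring. One molecule is `C/[N+:5]([O-:7])=[CH:4]/C1CC1`: N5 bears a positive formal charge, a methyl group and O7, which bears the negative charge, and a double bond joins N5 to C4, the carbon that carries the cyclopropyl ring and a hydrogen. The other is `COB(OC)[C:6]#[CH:2]`: a triple bond joins C6, which carries the boron with its two methoxy groups, to C2, which carries a hydrogen. Each path links C4 and O7 to the two ends of that triple bond. Each product therefore holds a ring of five atoms: O7, N5, C4 and the pair C2 and C6. In each product a double bond joins C2 and C6, and C4-N5 drops to a single bond. Two bonds form on each path, and the difference lies in which pairs of atoms they join.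

On the substituted carbon at oxygen path, `C/[N+:5]([O-:7])=[CH:4]/C1CC1.COB(OC)[C:6]#[CH:2]>>COB(OC)[C:6]1=[CH:2][C@@H:4](C2CC2)[N:5](C)[O:7]1`, C4-C2 forms and O7-C6 forms. The boron-bearing carbon ends up bonded to oxygen, in `COB(OC)C1=C[C@@H](C2CC2)N(C)O1`. On the substituted carbon at carbon path, `C/[N+:5]([O-:7])=[CH:4]/C1CC1.COB(OC)[C:6]#[CH:2]>>COB(OC)[C:6]1=[CH:2][O:7][N:5](C)[C@H:4]1C1CC1`, C4-C6 forms and O7-C2 forms. Here the boron-bearing carbon ends up bonded to C4, in `COB(OC)C1=CON(C)[C@H]1C1CC1`. A sceptic wants three things settled. At the transition state, how far has each new bond come? How high is each barrier, and is the gap between them large enough to separate the paths? What, if anything, distinguishes the two transition states?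

Progress needs a measure. By bond order is meant the Wiberg bond order in the IAO basis, at B3LYP-D3(BJ)/def2-SVP. Start with the substituted carbon at oxygen path. How far has each of its new bonds come at the transition state? C4-C2 has made 46% of its change in bond order at the transition state of the substituted carbon at oxygen path, and O7-C6 has made 22% of its change in bond order. Now the same question for the substituted carbon at carbon path, where the reacting atoms form a ring of five atoms at the transition state. C4-C6 has made 30% of its change in bond order at the transition state of the substituted carbon at carbon path, and O7-C2 has made 37% of its change in bond order.

Those shares tell where the bonds stand, and energy is a separate matter. Heights need a stated convention. What follows is electronic energy at ωB97M-V/def2-TZVP on geometries from B3LYP-D3(BJ)/def2-SVP in the gas phase, with each barrier counted from the separated molecules, wherever nothing else is named. Each path has its barrier, and the question is whether the two can be told apart. The barrier in electronic energy above the separated molecules at ωB97M-V/def2-TZVP//B3LYP-D3(BJ)/def2-SVP in the gas phase on the substituted carbon at carbon path, 9.1 kcal/mol, and that on the substituted carbon at oxygen path, 9.7 kcal/mol, are about the same. Put as a single gap, the barrier in electronic energy above the separated molecules at ωB97M-V/def2-TZVP//B3LYP-D3(BJ)/def2-SVP in the gas phase of the substituted carbon at oxygen path and that of the substituted carbon at carbon path lie 0.6 kcal/mol apart, which counts as about the same. What may be claimed from a gap of that kind? The substituted carbon at carbon path and the substituted carbon at oxygen path lie too close to name a winner.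

Barriers are one thing and products another, and these products are different molecules. How do their reaction energies compare? The reaction energy in electronic energy between the separate, relaxed molecules of the two sides at ωB97M-V/def2-TZVP//B3LYP-D3(BJ)/def2-SVP in the gas phase on the substituted carbon at carbon path, -47.4 kcal/mol, is lower than that on the substituted carbon at oxygen path, -43.5 kcal/mol.

With the energies in hand, the transition states themselves deserve a second look, one question at a time. Has one path come further than the other overall? The mean share of their change in bond order that the two forming bonds have made at the transition state of the substituted carbon at carbon path, 33%, and that at the transition state of the substituted carbon at oxygen path, 34%, are about the same. Where do they stand along the path? The transition state is early in both paths. Do the two new bonds of a path keep pace with each other? The synchronicity at the transition state of the substituted carbon at carbon path, 0.89, is larger than that at the transition state of the substituted carbon at oxygen path, 0.64. On the substituted carbon at oxygen path, which of the two has the lead? C4-C2 is further along than O7-C6 at the transition state of the substituted carbon at oxygen path.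

One check remains, for anyone wary of a single method: what do the barriers look like at the level that supplied the geometries? The barrier in electronic energy above the separated molecules at B3LYP-D3(BJ)/def2-SVP in the gas phase on the substituted carbon at carbon path, 4.7 kcal/mol, and that on the substituted carbon at oxygen path, 3.7 kcal/mol, are about the same.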